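What does the saddle point look like when a three-atom chain closes onto a cyano group to make a ring? Start with the reaction as drawn: `[CH:8]#[N+:7][S-:4].Fc1cc(F)cc([C:1]#[N:9])c1>>Fc1cc(F)cc(-[c:1]2[s:4][n:7][cH:8][n:9]2)c1`. The step drawn here, read from left to right, is a 1,3-dipolar cycloaddition of a nitrile sulfide to a cyano group. Partner A is `[CH:8]#[N+:7][S-:4]`, which bears S4, N7 and C8, and partner B is `[N:9]#[C:1]c1cc(F)cc(F)c1`, which bears C1 and N9.

Now read the structures. In partner A, S4 carries a negative formal charge, N7 a positive one, and C8 holds one hydrogen and a triple bond to N7. In partner B, C1 is triple-bonded to N9 and attached to a benzene ring with two fluorine atoms. The product contains a five-membered ring. To get there, you must form two bonds: C8-N9 and S4-C1. What becomes of the triple bonds C8-N7 and N9-C1 on the way? And which new bond has come further at the transition state?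

Begin with the geometry. The saddle point shows lengths of 2.05 Å for C8-N9 and 2.75 Å for S4-C1 at the transition state. At the other end of the path you find a C8-N9 distance of 1.36 Å at the product end of the path and an S4-C1 distance of 1.75 Å.

Next, look at the bonding. By bond order is meant the Wiberg bond order in the IAO basis, by charge the IAO charge, at B3LYP-D3(BJ)/def2-SVP. The transition state has C8-N9 with a bond order of 0.31 at the transition state and S4-C1 with a bond order of 0.21. The two triple bonds appear there as C8-N7 with a bond order of 2.28 and N9-C1 with a bond order of 2.58. How do the two new bonds compare in progress? C8-N9 has made 23% of its change in bond order, and S4-C1 has made 18% of its change in bond order. C8-N9 and S4-C1 are about equally far along at the transition state, with a synchronicity of 0.88 at the transition state.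

Where between reactant and product does this point lie? The two forming bonds have made 21% of their change in bond order on average at the transition state, and this is an early transition state. What about the course of the path? The path runs in one stage.

Now we turn to energies. Unless something else is named, barriers are counted from the complex of the two partners and given in enthalpy, in the gas phase, at M06-2X/def2-TZVP//B3LYP-D3(BJ)/def2-SVP. Which partner gives electrons? The gap from the HOMO of partner A to the LUMO of partner B at B3LYP-D3(BJ)/def2-SVP, 4.1 eV, is smaller than the gap from the HOMO of partner B to the LUMO of partner A at B3LYP-D3(BJ)/def2-SVP, 7.1 eV. At the saddle point, partner A has given up 0.03 e of charge at the transition state, and partner B has taken up 0.03 e of charge at the transition state.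

How high is the climb? It comes out as a 14.7 kcal/mol barrier above the complex of the two partners, in enthalpy at M06-2X/def2-TZVP//B3LYP-D3(BJ)/def2-SVP in the gas phase.

What does it cost to bend each partner into shape? The electronic distortion energy of partner B at B3LYP-D3(BJ)/def2-SVP in the gas phase, 5.2 kcal/mol, is smaller than that of partner A, 14.2 kcal/mol. Set that beside the attraction between them: the 14.2 kcal/mol of electronic energy to distort partner A, the 5.2 kcal/mol of electronic energy to distort partner B and the electronic interaction energy of -15.0 kcal/mol between them add up to the barrier of 4.4 kcal/mol in electronic energy above the separated molecules at B3LYP-D3(BJ)/def2-SVP in the gas phase.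

Finally, where does the step end? The path closes with a reaction energy of -49.3 kcal/mol between the minima at the two ends of the path, in enthalpy at M06-2X/def2-TZVP//B3LYP-D3(BJ)/def2-SVP in the gas phase.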